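I begin with what the forecaster could see. It had the drawn structures, the list of bonds that change, and the questions. It had no number of any calculation. I put myself in the same seat and read the drawing.

The reactant is `C#CO[CH:3](N)[OH:9]`. C3 carries four things: an amino group, an alkynyloxy group, the hydrogen H3, and the oxygen O9. O9 in turn carries H9. The products are `C#CO[C:3](N)=[O:9]` and `[H][H]`. I compare the two sides. C3-H3 breaks. O9-H9 breaks. H9-H3 forms. C3-O9 rises to a double bond. Four atoms do all of this: C3, H3, H9 and O9. They close a ring of four atoms at the transition state. That much is plain from the drawing. I commit to it and move on.

Now the forecaster's line of thought. The forecaster pictured H3 leaving C3 as a hydride-like partner and H9 leaving O9 as a proton-like partner. It reasoned that a four-membered ring of partial bonds would be costly. It reasoned also that moving the two hydrogens in opposite electronic senses would add to the cost. The forecaster argued that the amino group and the ether oxygen should ease the release of H3. It thought that they should also stabilise the developing carbonyl group. The forecaster concluded that the barrier would be eased by these groups and would nonetheless be a demanding one.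

On the geometry, the forecaster judged the hydride transfer to be the harder part. It therefore expected C3-H3 to be the more stretched of the two breaking bonds. It expected O9-H9 to be the less elongated one. The forecaster assumed that both breaking bonds and the new carbonyl group would stand near the middle of their change. From that it expected a central transition state.

That is the forecast. I turn to the computed numbers.

The energies are electronic energies at B3LYP-D3/TZVP in the gas phase, each side as the set optimised it, each molecule on its own: the energies and the saddle point come from the RGD1 data set, which assigned the saddle point to this reaction with a trained classifier and reports no path followed from it at a DFT level. Ours are the bond orders (Wiberg, IAO basis) and the IAO charges, at B3LYP-D3(BJ)/def2-SVP on the set's geometries.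

I take the geometry of the ring and ask about the bond from carbon to hydrogen. The optimised saddle point has C3-H3 measuring 1.61 Å at the transition state. On this distance: the forecast of 1.50 Å for C3-H3 is 0.11 Å shorter than the calculated value and counts as a hit.

Next the bond from oxygen to hydrogen. The same structure shows O9-H9 measuring 1.25 Å. The forecast of 1.25 Å for O9-H9 is exactly the calculated value and counts as a hit.

The third side of the ring is the new bond between the two hydrogens. I find H9-H3 measuring 1.08 Å, with an H9-H3 bond order of 0.31. The fourth side is the carbon-oxygen bond, and it comes with a C3-O9 bond order of 1.21.

Lengths alone do not tell me how much of each change is done. I want shares of the change in bond order. For the two breaking bonds: C3-H3 stands at 66% of its change in bond order, and O9-H9 stands at 60% of its change in bond order. For the forming one: H9-H3 stands at 30% of its change in bond order. I set the new bond beside each breaking bond. At the transition state, C3-H3 is further along than H9-H3. O9-H9 is further along than H9-H3 at the transition state. One further figure describes the whole ring, namely a synchronicity of 0.79 at the transition state. Averaged over the ring, the three forming and breaking bonds have made 52% of their change in bond order on average at the transition state. As to where the saddle point lies between the two sides: the blind forecast that the transition state would be central holds: this is a central transition state.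

The energies remain. I take the balance of the two sides before the climb. The step comes with a 3.2 kcal/mol reaction energy. The back reaction has a reverse barrier of 73.7 kcal/mol above the separate products. What is left is the forward climb. The calculation gives a 76.9 kcal/mol barrier above the reactant. For this height, the blind forecast of 76.0 kcal/mol for the barrier lies 0.9 kcal/mol under the calculated value and counts as a hit.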